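I start with what is drawn. The first molecule is `[CH:7]#[N+:8][CH2-:1]`. C7 carries one hydrogen and is triply bonded to N8. N8 carries the positive charge. C1 sits on the other side of N8, a methylene end with the negative charge. The second molecule is `FC[C:2]#[CH:3]`. C3 is the terminal alkyne carbon, with its one hydrogen. C2 is its neighbour, and the fluoromethyl group sits on C2. That group stands right beside one reacting carbon.

Each end of the first molecule must bond to one alkyne carbon. I see two ways to do that. Path 1 is `[CH:7]#[N+:8][CH2-:1].FC[C:2]#[CH:3]>>FC[C:2]1=[CH:3][CH:7]=[N:8][CH2:1]1`. Here C7-C3 forms and C1-C2 forms. Path 2 is `[CH:7]#[N+:8][CH2-:1].FC[C:2]#[CH:3]>>FC[C:2]1=[CH:3][CH2:1][N:8]=[CH:7]1`. Here C7-C2 forms and C1-C3 forms. Each path closes a five-membered ring. The products are `FC[C:2]1=[CH:3][CH:7]=[N:8][CH2:1]1` and `FC[C:2]1=[CH:3][CH2:1][N:8]=[CH:7]1`. The ring carbon with the fluoromethyl group is bonded to C1 on path 1 and to C7 on path 2.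

What would one expect from these structures? The forecaster reasoned that C1 would be the nucleophilic end of the dipole, which is probably mistaken, since in a simple nitrile ylide that end is usually the nitrile carbon, here C7. On that probably mistaken premise, it thought that C7 would be the electrophilic end. The forecaster argued that the fluoromethyl group would place the larger acceptor coefficient of the alkyne on C3. It expected that C1 would pair with C3 and that C7 would pair with C2. It argued that the substituted carbon C2 would meet a slimmer end at C7 than at C1. The forecaster judged that the fluoromethyl group would be a weak perturbation. It expected that the gap would be clear. The forecaster expected that path 2 would have the lower barrier.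

Energies are given in electronic energy at ωB97M-V/def2-TZVP//B3LYP-D3(BJ)/def2-SVP in the gas phase, unless something else is named, and a barrier is counted from the separated molecules. On the two barriers: the blind forecast that path 2 would have the lower barrier holds: the barrier in electronic energy above the separated molecules at ωB97M-V/def2-TZVP//B3LYP-D3(BJ)/def2-SVP in the gas phase on path 1, 6.5 kcal/mol, is higher than that on path 2, 5.3 kcal/mol. The barrier in electronic energy above the separated molecules at ωB97M-V/def2-TZVP//B3LYP-D3(BJ)/def2-SVP in the gas phase of path 2 lies 1.2 kcal/mol below that of path 1. Path 2 is favoured over path 1, of the paths computed. The blind forecast of 2.0 kcal/mol for the gap by which path 2 would lie below the other, both barriers taken in electronic energy above the separated molecules at ωB97M-V/def2-TZVP//B3LYP-D3(BJ)/def2-SVP in the gas phase, came out 0.8 kcal/mol too large, which counts as a hit.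

Now I want the two saddle points, one path at a time. By bond order is meant the Wiberg bond order in the IAO basis, by charge the IAO charge, at B3LYP-D3(BJ)/def2-SVP. I begin with the new bonds of path 1. C7-C3 stands at 20% of its change in bond order at the transition state of path 1, and C1-C2 stands at 17% of its change in bond order. C7-C3 and C1-C2 are about equally far along at the transition state of path 1. Now the same question for path 2. C7-C2 stands at 17% of its change in bond order at the transition state of path 2, and C1-C3 stands at 21% of its change in bond order. I leave those two figures as they stand. The transition state is early in both paths.

Next the charges, with the two paths side by side. I take the two ends of the dipole. The charge on C7 at the transition state of path 2, -0.14 e, is more negative than that at the transition state of path 1, -0.10 e. The charge on C1 at the transition state of path 2, -0.21 e, is more positive than that at the transition state of path 1, -0.25 e. Then I turn to the alkyne carbons. Path 1 shows -0.21 e on C3 at the transition state of path 1 and -0.09 e on C2. Path 2 shows -0.25 e on C3 at the transition state of path 2 and -0.05 e on C2.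

One more pair of barriers remains. The barrier in electronic energy above the separated molecules at B3LYP-D3(BJ)/def2-SVP in the gas phase on path 1, 4.1 kcal/mol, and that on path 2, 3.2 kcal/mol, are about the same. Last, I look at the two products. The reaction energy in electronic energy between the separate, relaxed molecules of the two sides at ωB97M-V/def2-TZVP//B3LYP-D3(BJ)/def2-SVP in the gas phase on path 1, -97.3 kcal/mol, and that on path 2, -97.0 kcal/mol, are about the same.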